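Look at the step as drawn: `C1CC1/[CH:9]=[CH:2]/[CH:1]=[CH2:6].N#C[C:8]#[CH:4]>>N#C[C:8]1=[CH:4][CH2:6][CH:1]=[CH:2][C@@H:9]1C1CC1`. What sits on the reacting atoms? On the diene, `[CH2:6]=[CH:1]/[CH:2]=[CH:9]/C1CC1`, C6 is a bare methylene end, and C9 at the other end carries a three-membered carbon ring. On the alkyne, `[CH:4]#[C:8]C#N`, C8 bears the cyano group and C4 bears a hydrogen. What has to change? Two bonds form, C6-C4 and C9-C8. C6-C1 drops to a single bond, C2-C9 drops to a single bond, and C1-C2 rises to a double bond. C4-C8 is drawn triple on the left and double on the right. You end up with `N#C[C:8]1=[CH:4][CH2:6][CH:1]=[CH:2][C@@H:9]1C1CC1`, a six-membered ring with the cyano group on C8 and the three-membered ring on C9.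

The step drawn here, read from left to right, is a Diels-Alder reaction with an alkyne as the dienophile.

Where do the structures of the calculation come from? The saddle point and the minima on both sides were optimised at B3LYP-D3(BJ)/def2-SVP, and every other level you meet here is a single point on those geometries. At the saddle point, the reacting atoms form a ring of six atoms. Two questions are now open. How high is the barrier for this step, and how far does that number shift from one level to another?

Now we need energies, and here is the convention: unless the sentence names something else, read every energy as electronic energy at B3LYP-D3(BJ)/def2-SVP in the gas phase and every barrier as measured from the separated molecules. What does the geometry's own level give? The calculation arrives at a barrier that comes to 10.8 kcal/mol above the separated molecules, in electronic energy at B3LYP-D3(BJ)/def2-SVP in the gas phase. On the product side of the step stands a -65.4 kcal/mol reaction energy between the separate, relaxed molecules of the two sides, in electronic energy at B3LYP-D3(BJ)/def2-SVP in the gas phase.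

Which level comes next? Take PBE0-D3(BJ)/def2-SVP. For the same step, you now read a barrier that comes to 9.3 kcal/mol above the separated molecules, in electronic energy at PBE0-D3(BJ)/def2-SVP//B3LYP-D3(BJ)/def2-SVP in the gas phase. The product side stands at a -75.9 kcal/mol reaction energy between the separate, relaxed molecules of the two sides, in electronic energy at PBE0-D3(BJ)/def2-SVP//B3LYP-D3(BJ)/def2-SVP in the gas phase. And the shift? From B3LYP-D3(BJ)/def2-SVP to PBE0-D3(BJ)/def2-SVP//B3LYP-D3(BJ)/def2-SVP the barrier, counted from the separated molecules, falls by 1.5 kcal/mol; both barriers are in electronic energy in the gas phase.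

Now turn to the remaining level, M06-2X/6-311+G(d,p). Here the saddle point lies at a barrier that comes to 15.9 kcal/mol above the separated molecules, in electronic energy at M06-2X/6-311+G(d,p)//B3LYP-D3(BJ)/def2-SVP in the gas phase. For the product side, you get a -64.9 kcal/mol reaction energy between the separate, relaxed molecules of the two sides, in electronic energy at M06-2X/6-311+G(d,p)//B3LYP-D3(BJ)/def2-SVP in the gas phase. What is the shift this time? From B3LYP-D3(BJ)/def2-SVP to M06-2X/6-311+G(d,p)//B3LYP-D3(BJ)/def2-SVP the barrier, counted from the separated molecules, rises by 5.1 kcal/mol; both barriers are in electronic energy in the gas phase.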